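`N#CC[C:5](CC#N)=[S+:2][O-:4].c1coc([C:8]#[CH:6])n1>>N#CC[C:5]1(CC#N)[S:2][O:4][CH:6]=[C:8]1c1ncco1`

`N#CC[C:5](CC#N)=[S+:2][O-:4].FC(F)(F)[C:8]#[CH:6]>>N#CC[C:5]1(CC#N)[S:2][O:4][CH:6]=[C:8]1C(F)(F)F`

Each of the two reactions drawn here, read from left to right, is a 1,3-dipolar cycloaddition of a sulfine (a thiocarbonyl oxide) to an alkyne.

The single change between the two structures is the group on C8 of the alkyne. The oxazol-2-yl member carries there an oxazole ring, a five-membered ring of three carbons, one oxygen and one nitrogen, joined to C8 through the ring carbon that stands between oxygen and nitrogen. The trifluoromethyl member carries there a carbon bearing three fluorine atoms. In each alkyne, C8 is triple-bonded to C6, a terminal carbon with one hydrogen. The sulfine is the same molecule in both members: C5 bears two cyanomethyl groups and is double-bonded to S2, which has a formal positive charge and is bonded to O4, which has a formal negative charge. C5 and O4 are the two ends of this three-atom unit. In both members two bonds form, C5-C8 and O4-C6, and no bond breaks as drawn. C5-S2 drops to a single bond, and C8-C6 goes from a triple to a double bond. The changed group therefore stands directly on a reacting atom, C8, which gains the bond to C5. Each product is a neutral five-membered ring of C5, S2, O4, C6 and C8, with the ring double bond between C6 and C8 and both cyanomethyl groups on C5.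

The zero of both barriers is the separated molecules; the numbers compared are electronic energies at B3LYP-D3(BJ)/def2-SVP; gaps of 1.0 kcal/mol or less are left uncalled; one set of geometries, from the gas phase, serves both media.

The oxazol-2-yl member's barrier stands at 5.9 kcal/mol and the trifluoromethyl member's at 7.9 kcal/mol in the gas phase; the oxazol-2-yl member's is the lower by 2.0 kcal/mol.

In a conductor-like polarizable continuum model of acetonitrile one finds a barrier of 12.3 kcal/mol for the oxazol-2-yl member and of 11.8 kcal/mol for the trifluoromethyl member, a gap of 0.5 kcal/mol: too close to call.

From the gas phase to the conductor-like model of acetonitrile the oxazol-2-yl member's barrier moves by +6.4 kcal/mol and the trifluoromethyl member's by +3.9 kcal/mol; the gap, the trifluoromethyl member's barrier less the oxazol-2-yl member's, goes from +2.0 kcal/mol to -0.5 kcal/mol: a move of 2.5 kcal/mol.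

For the 613 pairs counted in this class, which 496 reactions make up, a gap moves by 0.4 kcal/mol in the median where a barrier moves by 3.1 kcal/mol (sizes alone), and by 1.0 kcal/mol or less in eight pairs of ten; the order that is called in the gas phase, in 310 pairs, stands in the conductor-like model of acetonitrile in 245, is turned round in 1 and is too close to call in 64; this pair is one of those counted.

For a further pair of this class, what the gap is in the gas phase serves as the estimate in the conductor-like model of acetonitrile, and eight of ten stay within 1.0 kcal/mol of that; the barriers themselves move at least twice as far: 3.1 kcal/mol in the median against 0.4 kcal/mol; none of these numbers says how accurate the continuum model is.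

The gap of this pair moves by 2.5 kcal/mol, which lies beyond the 1.0 kcal/mol that covers eight cases of ten; the order of the two is called in the gas phase and too close to call in the conductor-like model of acetonitrile.

How often such an estimate holds was counted on some computed cases of the class; for further cases it may hold less often.

Oxidised sulfur needs a larger basis than def2-SVP. On the same geometries the more reliable ωB97M-V/def2-TZVP gives gas-phase barriers of 17.3 kcal/mol for the oxazol-2-yl member and 19.2 kcal/mol for the trifluoromethyl member.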